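`N#[C:8][C:2](=[O:4])[NH2:3]`

The carbonyl carbon C2 of cyanoformamide, `N#[C:8][C:2]([NH2:3])=[O:4]`, bears three groups as drawn: the oxygen O4 by a double bond, the amide nitrogen N3 with its two hydrogens by a single bond, and the cyano group through its carbon C8 by a single bond. C8 is triple-bonded to the unlabelled nitrogen of the cyano group. N3 and C8 both stand directly on C2, with no bond between them, and the molecule carries no formal charge. The step as drawn is `N#[C:8][C:2](=[O:4])[NH2:3]>>[O+:4]#[C-:2].N#[C:8][NH2:3]`. Steps of two public data sets, computed anew, with the same pattern of forming, breaking and order-changing bonds between the same elements make up its class.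

One molecule gives two here, carbon monoxide and cyanamide. Two bonds break, C2-C8 and C2-N3, and both of them belong to the carbonyl carbon. One bond forms, N3-C8, which moves the amide nitrogen from C2 onto the cyano carbon. At the saddle point C2, C8 and N3 make up a three-membered ring, and C2-O4 lies outside that ring. The triple bond of the cyano group stands on both sides of the reaction, and the two hydrogens on N3 stay in place. In the products C2-O4 is a triple bond, with C2 bonded to O4 alone, a formal negative charge on C2 and a formal positive charge on O4. The new bond gives C8 the amino group in the place that C2 held, and N3 now bears C8 and its two hydrogens.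

Barriers from the minimum at the reactant end of the path, in electronic energy, in the gas phase, on geometries optimised at B3LYP-D3(BJ)/def2-SVP. 85.7 kcal/mol at M06-2X/def2-TZVP, 84.8 kcal/mol at ωB97M-V/def2-TZVP: this step's barrier moves by -0.9 kcal/mol between the two. For that change the class's median is +0.1 kcal/mol over 58 steps computed alike; eight of ten lie between -0.9 kcal/mol and +0.8 kcal/mol; this step lies at the lower edge of that span. Between M06-2X/def2-TZVP and ωB97M-V/def2-TZVP the class's median move is small, +0.1 kcal/mol: on a next step of this class computed alike it is the allowance that counts: 1.0 kcal/mol around the barrier at M06-2X/def2-TZVP with the median added, as in eight of ten or more of these steps. For this step the sum is 85.8 kcal/mol and the barrier at ωB97M-V/def2-TZVP 84.8 kcal/mol: 1.0 kcal/mol apart, within the allowance; taken as it is, the barrier at M06-2X/def2-TZVP misses that at ωB97M-V/def2-TZVP by 0.9 kcal/mol; this step is one of the 58 steps counted.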